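In `C[CH2:3][C@H:1](C#N)[NH2:6]` the carbon C1 carries four different neighbours: the hydrogen H1, the amino nitrogen N6, a cyano group, and the methylene carbon C3 of an ethyl group. The products are `[N-]=C=[C+:1][NH2:6]` and `C[CH3:3]`. Reading one side against the other gives the bookkeeping of the step. C3-C1 breaks, so the ethyl group leaves the carbon that held it. C1-H1 breaks as well, and C3-H1 forms, so the departing ethyl group takes the hydrogen with it and ends as ethane. C1 keeps only the amino nitrogen and the cyano carbon, and it is drawn with a positive formal charge, while the terminal nitrogen of the former cyano group is drawn with a negative one. The three atoms C1, C3 and H1 carry all the bonds that are made and unmade, and at the saddle point they form a three-membered ring; N6 stands outside that ring, attached to C1.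

The saddle point and the minima on both sides of it were optimised at B3LYP-D3(BJ)/def2-SVP in the gas phase; every other level enters as a single point on those geometries. What is open is this: how high is the barrier for taking two substituents off one carbon in the same step, what does the reaction energy come to, and how far does each number differ between these levels?

On the convention, barriers are counted from the minimum at the reactant end of the path; unless something else is named they are given in electronic energy, in the gas phase, at B3LYP-D3(BJ)/def2-SVP. For the climb to the saddle point, on the geometries optimised at B3LYP-D3(BJ)/def2-SVP, the saddle point's and those of the minima on both sides, the barrier in electronic energy above the minimum at the reactant end of the path in the gas phase comes to 68.4 kcal/mol at B3LYP-D3(BJ)/def2-SVP, 68.2 kcal/mol at B3LYP/def2-SVP and 76.9 kcal/mol at ωB97M-V/def2-TZVP.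

The reaction energies come next, in the same order of levels. The geometry's own level yields a 45.0 kcal/mol reaction energy in electronic energy between the minima at the two ends of the path at B3LYP-D3(BJ)/def2-SVP in the gas phase. The second level in the series returns a 43.1 kcal/mol reaction energy in electronic energy between the minima at the two ends of the path at B3LYP/def2-SVP//B3LYP-D3(BJ)/def2-SVP in the gas phase. The third level has a 47.6 kcal/mol reaction energy in electronic energy between the minima at the two ends of the path at ωB97M-V/def2-TZVP//B3LYP-D3(BJ)/def2-SVP in the gas phase.

There remain the shifts of the barrier against the geometry's own level. Set against B3LYP-D3(BJ)/def2-SVP, B3LYP/def2-SVP//B3LYP-D3(BJ)/def2-SVP moves the barrier, counted from the minimum at the reactant end of the path, by 0.2 kcal/mol, which counts as about the same, both in electronic energy in the gas phase. Set against B3LYP-D3(BJ)/def2-SVP, ωB97M-V/def2-TZVP//B3LYP-D3(BJ)/def2-SVP raises the barrier, counted from the minimum at the reactant end of the path, by 8.6 kcal/mol, both in electronic energy in the gas phase.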